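What can be read off the drawings before any energy is known? In `CC(=O)[N-:1][N+:4](C)=[CH2:2]` the nitrogen N1 bears the formal negative charge and an acetyl group, its neighbour N4 bears the positive charge and a methyl group, and C2 is a methylene end. In `COC(=O)O[CH:5]=[CH2:3]` the carbon C5 carries the oxygen of a methyl carbonate group, and C3 is the unsubstituted end of the alkene. C2-C3 forms and N1-C5 forms, so a ring closes, giving `COC(=O)O[C@@H]1CCN(C)N1C(C)=O`. That drawn ring has five members.

How high should the climb be? The forecaster reasoned that the acetyl group draws electron density off N1, and that the alkene end C3 would approach C2 with matched polarity. It reasoned that the barrier should be typical of such a dipole meeting a monosubstituted alkene. For the reaction energy, the forecaster argued that two sigma bonds would replace one pi bond and the delocalised dipole. It thought that lost conjugation of the acetyl group and a weak bond between the nitrogens should reduce the release.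

What must be fixed before a number means anything? The convention: unless something else is named, an energy here is an electronic energy at ωB97M-V/def2-TZVP on geometries from B3LYP-D3(BJ)/def2-SVP in the gas phase, and a barrier is counted from the separated molecules. The saddle point, of endo shape, then shows a barrier in electronic energy above the separated molecules at ωB97M-V/def2-TZVP//B3LYP-D3(BJ)/def2-SVP in the gas phase that comes to 14.4 kcal/mol. The blind forecast of 16.0 kcal/mol for the barrier in electronic energy above the separated molecules at ωB97M-V/def2-TZVP//B3LYP-D3(BJ)/def2-SVP in the gas phase came out 1.6 kcal/mol too high, which counts as a hit. On the energy of the whole step, the blind forecast of -35.0 kcal/mol for the reaction energy in electronic energy between the separate, relaxed molecules of the two sides at ωB97M-V/def2-TZVP//B3LYP-D3(BJ)/def2-SVP in the gas phase came out 16.5 kcal/mol too high.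

From where else can one count? With the other zero the calculation finds a barrier in electronic energy above the complex of the two partners at ωB97M-V/def2-TZVP//B3LYP-D3(BJ)/def2-SVP in the gas phase that comes to 16.1 kcal/mol.

What do other levels say on the same geometries? Side by side, keeping the structures of the saddle point and of the minima on both sides as B3LYP-D3(BJ)/def2-SVP gave them, the barrier in electronic energy above the separated molecules in the gas phase is 5.9 kcal/mol at B3LYP-D3(BJ)/def2-SVP, 14.9 kcal/mol at M06-2X/def2-TZVP, 9.2 kcal/mol at ωB97X-D/def2-SVP and 14.4 kcal/mol at ωB97M-V/def2-TZVP. As for the shifts, going from B3LYP-D3(BJ)/def2-SVP to M06-2X/def2-TZVP//B3LYP-D3(BJ)/def2-SVP, in electronic energy in the gas phase, raises the barrier, counted from the separated molecules, by 9.0 kcal/mol, and going from B3LYP-D3(BJ)/def2-SVP to ωB97X-D/def2-SVP//B3LYP-D3(BJ)/def2-SVP, in electronic energy in the gas phase, raises the barrier, counted from the separated molecules, by 3.4 kcal/mol.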